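Look at the bonds that have to change in `C1CC1[C@H]1C[C@H:5]2[CH:2]=[N:6][C@@H:7]1[N:1]=[N:9]2>>C1CC1[C@H]1C[CH:5]=[CH:2][N:6]=[CH:7]1.[N:9]#[N:1]`: C5-N9 and N1-C7 break. No pair of atoms that starts apart gets joined. N9-N1 gains triple-bond character, and the two nitrogens leave as `N#N`. C5-C2 rises to a double bond, C7-N6 rises to a double bond, and N6-C2 drops to a single bond.

In the drawn reactant, the bridge of N1 and N9 spans C5 and C7 of a six-membered ring. That ring also holds C2, N6, a methylene and the carbon that bears the cyclopropyl group. The same ring remains in `C1=CN=C[C@@H](C2CC2)C1`. As drawn, from left to right, this step is a retro-Diels-Alder loss of dinitrogen from the bicyclic adduct of an azine and an alkene.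

The saddle point and the minima on both sides were optimised at B3LYP-D3(BJ)/def2-SVP, and each further level is a single point on those geometries. How high is the barrier to losing dinitrogen, and what is the reaction energy? How far does each number differ from level to level?

The level is B3LYP-D3(BJ)/def2-SVP in the gas phase and the energies are given in electronic energy, unless something else is named; a barrier is counted from the reactant at its lowest located minimum. Starting from the bicyclic reactant, the step has a barrier in electronic energy above the reactant at its lowest located minimum at B3LYP-D3(BJ)/def2-SVP in the gas phase that comes to 7.9 kcal/mol. On reaching the two products, the calculation arrives at a reaction energy of -29.8 kcal/mol in electronic energy between the separate, relaxed molecules of the two sides at B3LYP-D3(BJ)/def2-SVP in the gas phase.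

Next in line is B3LYP-D3(BJ)/def2-TZVP, which changes the basis set alone. The step now carries a barrier in electronic energy above the reactant at its lowest located minimum at B3LYP-D3(BJ)/def2-TZVP//B3LYP-D3(BJ)/def2-SVP in the gas phase that comes to 6.5 kcal/mol. Its overall change comes out as a reaction energy of -35.5 kcal/mol in electronic energy between the separate, relaxed molecules of the two sides at B3LYP-D3(BJ)/def2-TZVP//B3LYP-D3(BJ)/def2-SVP in the gas phase. Set against B3LYP-D3(BJ)/def2-SVP, B3LYP-D3(BJ)/def2-TZVP//B3LYP-D3(BJ)/def2-SVP lowers the barrier, counted from the reactant at its lowest located minimum, by 1.3 kcal/mol, both in electronic energy in the gas phase.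

Now a second functional enters, with PBE0-D3(BJ)/def2-SVP. Here the loss of dinitrogen has a barrier in electronic energy above the reactant at its lowest located minimum at PBE0-D3(BJ)/def2-SVP//B3LYP-D3(BJ)/def2-SVP in the gas phase that comes to 11.6 kcal/mol. For the whole step there is a reaction energy of -21.8 kcal/mol in electronic energy between the separate, relaxed molecules of the two sides at PBE0-D3(BJ)/def2-SVP//B3LYP-D3(BJ)/def2-SVP in the gas phase. Set against B3LYP-D3(BJ)/def2-SVP, PBE0-D3(BJ)/def2-SVP//B3LYP-D3(BJ)/def2-SVP raises the barrier, counted from the reactant at its lowest located minimum, by 3.7 kcal/mol, both in electronic energy in the gas phase.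

The other basis set comes next. The step then shows a barrier in electronic energy above the reactant at its lowest located minimum at PBE0-D3(BJ)/def2-TZVP//B3LYP-D3(BJ)/def2-SVP in the gas phase that comes to 10.7 kcal/mol. The overall change stands at a reaction energy of -25.4 kcal/mol in electronic energy between the separate, relaxed molecules of the two sides at PBE0-D3(BJ)/def2-TZVP//B3LYP-D3(BJ)/def2-SVP in the gas phase. Set against B3LYP-D3(BJ)/def2-SVP, PBE0-D3(BJ)/def2-TZVP//B3LYP-D3(BJ)/def2-SVP raises the barrier, counted from the reactant at its lowest located minimum, by 2.8 kcal/mol, both in electronic energy in the gas phase.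

One more functional remains. The saddle point now lies at a barrier in electronic energy above the reactant at its lowest located minimum at ωB97X-D/def2-TZVP//B3LYP-D3(BJ)/def2-SVP in the gas phase that comes to 11.6 kcal/mol. The two products come with a reaction energy of -33.4 kcal/mol in electronic energy between the separate, relaxed molecules of the two sides at ωB97X-D/def2-TZVP//B3LYP-D3(BJ)/def2-SVP in the gas phase. Set against B3LYP-D3(BJ)/def2-SVP, ωB97X-D/def2-TZVP//B3LYP-D3(BJ)/def2-SVP raises the barrier, counted from the reactant at its lowest located minimum, by 3.7 kcal/mol, both in electronic energy in the gas phase.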